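What does a hydroxymethyl group on the alkyne terminus do to the ring expansion of an ethynyl aziridine?

The reaction to picture is `[CH:1]#[C:7][C@@H:9]1[NH:5][CH2:2]1>>[CH:1]1=[C:7]=[CH:9][NH:5][CH2:2]1`. The reactant `[CH:1]#[C:7][C@H:9]1[CH2:2][NH:5]1` carries an alkyne on C9 of a three-membered ring built from C9, N5 and C2. The methylene carbon C2 lets go of C9 and attaches itself to the alkyne terminus C1. In bond terms, C9-C2 breaks and C1-C2 forms. The product `[C:7]1=[CH:1][CH2:2][NH:5][CH:9]=1` is a five-membered ring that holds C1, C7, C9, N5 and C2, with C7 doubly bonded to both of its ring neighbours.

Where does the change sit? In the hydrogen member C1 bears a hydrogen atom. In the hydroxymethyl member, `OCC#C[C@H]1CN1`, the same carbon bears a hydroxymethyl group, and nothing else is altered. The group stands directly on an atom that receives a new bond. Two questions are open: how high is the barrier in each member, and what do the two changing bonds look like at each saddle point?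

The barriers come up now, and a convention is needed for them: what follows is electronic energy at ωB97M-V/def2-TZVP on geometries from B3LYP-D3(BJ)/def2-SVP in the gas phase wherever nothing else is named, with each barrier counted from the minimum at the reactant end of the path. With that settled, the calculation finds that from the hydrogen member to the hydroxymethyl member the barrier in electronic energy above the minimum at the reactant end of the path at ωB97M-V/def2-TZVP//B3LYP-D3(BJ)/def2-SVP in the gas phase goes down by 5.1 kcal/mol, from 73.9 kcal/mol to 68.8 kcal/mol.

The substituent sits on C1. The bond to ask about next is C1-C2, set against the ring bond C9-C2 that gives way in the same step. How long is each at the saddle point? In the optimised structure, C1-C2 at the transition state of the hydrogen member, 1.98 Å, is longer than C9-C2, 1.81 Å. Turning to the other saddle point, C9-C2 at the transition state of the hydroxymethyl member, 1.80 Å, is shorter than C1-C2, 1.96 Å.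

How do the two saddle points stand side by side, in distances and in the progress of the bonds? A definition goes ahead of that: by bond order is meant the Wiberg bond order in the IAO basis, at B3LYP-D3(BJ)/def2-SVP. On these measures the two members are about the same in the C1-C2 distance, the C9-C2 distance, the mean share of their change in bond order that the two forming and breaking bonds have made and the synchronicity, all at the transition state. As for the place of the saddle point along the path, the transition state is central in both members.

Where does the step end in each case? At the product side, the reaction energy in electronic energy between the minima at the two ends of the path at ωB97M-V/def2-TZVP//B3LYP-D3(BJ)/def2-SVP in the gas phase for the hydroxymethyl member, 3.2 kcal/mol, is lower than that for the hydrogen member, 6.5 kcal/mol.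

What do the barriers look like on the energy surface of the geometries themselves? The hydrogen member has a 76.3 kcal/mol barrier in electronic energy above the minimum at the reactant end of the path at B3LYP-D3(BJ)/def2-SVP in the gas phase for the hydrogen member. The hydroxymethyl member has a 71.2 kcal/mol barrier in electronic energy above the minimum at the reactant end of the path at B3LYP-D3(BJ)/def2-SVP in the gas phase for the hydroxymethyl member.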